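What does the transition state of `[CH:4]#[N+:1][S-:2].c1coc([C:9]2=[CH:6]CCC2)n1>>c1coc([C@:9]23CCC[C@H:6]2[CH:4]=[N:1][S:2]3)n1` look like, and how high is its barrier?

The first thing the forecaster thought on seeing these structures was that the oxazole ring on C9 would polarise the double bond. The step drawn here, read from left to right, is a 1,3-dipolar cycloaddition of a nitrile sulfide to an alkene. Partner A is `[CH:4]#[N+:1][S-:2]`, which bears N1, S2 and C4, and partner B is `[CH:6]1=[C:9](c2ncco2)CCC1`, which bears C6 and C9.

Before going on, read the drawing with care. C4 and S2 are the two ends of partner A, and N1 stands between them. Partner B is built on a ring of five carbons that holds the double bond. That double bond joins C6, which carries a hydrogen, to C9, which carries the oxazole ring. Two bonds form, C4-C6 and S2-C9, while C4-N1 drops from a triple to a double bond and C6-C9 drops to a single bond. The product holds a new five-membered ring fused to the old one.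

Now back to the reasoning from the structures alone. The forecaster reasoned that the carbon end of the dipole would be small and electrophilic. It expected C4-C6 to be well on its way at the saddle point. It reasoned that S2-C9 should stay long because it would involve large, soft sulfur and a long equilibrium bond length. The forecaster concluded that both forming bonds should still be far from their final lengths. On the energy, the forecaster reasoned that a reactive, high-energy dipole should have a low intrinsic barrier. It expected the cost of building a quaternary carbon at C9 to push the barrier somewhat above that of a bare alkene. The forecaster reasoned that a strongly exothermic step should keep the transition state early.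

Let us open the calculation and take the geometry one bond at a time. For the carbon-carbon contact, the optimised saddle point has a C4-C6 distance of 2.18 Å at the transition state, and the forecast of 2.25 Å for C4-C6 was 0.07 Å too long, which counts as a hit. The sulfur side comes next. Here the saddle point shows an S2-C9 distance of 3.07 Å. The forecast of 2.55 Å for S2-C9 was 0.52 Å too short. For comparison, the path ends with a C4-C6 distance of 1.51 Å at the product end of the path and an S2-C9 distance of 1.89 Å.

A distance tells you where the atoms stand, so now ask how much bond exists at that point. For this question, the bond orders are of Wiberg's kind, in the IAO basis and the charges are IAO charges, at B3LYP-D3(BJ)/def2-SVP. The computed saddle point has C4-C6 with a bond order of 0.30 at the transition state and S2-C9 with a bond order of 0.15. Beside these stand C4-N1 with a bond order of 2.23 and C6-C9 with a bond order of 1.53. Measured against the whole path, C4-C6 stands at 30% of its change in bond order, and S2-C9 stands at 17% of its change in bond order. The two forming bonds have made 23% of their change in bond order on average, and the calculation assigns a synchronicity of 0.72 at the transition state. Along the path C4-C6 changes before S2-C9, and the path has a single stage. The blind forecast that the transition state would be early holds: the transition state is early.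

Now we can turn to the energy. Energies are given in electronic energy at ωB97M-V/def2-TZVP//B3LYP-D3(BJ)/def2-SVP in the gas phase, unless something else is named, and a barrier is counted from the separated molecules. Across the whole step the calculation finds a reaction energy in electronic energy between the separate, relaxed molecules of the two sides at ωB97M-V/def2-TZVP//B3LYP-D3(BJ)/def2-SVP in the gas phase that comes to -51.4 kcal/mol.

What does reaching the saddle point ask of each partner? Here the answer is plain: the electronic distortion energy of partner A at B3LYP-D3(BJ)/def2-SVP in the gas phase, 10.8 kcal/mol, is larger than that of partner B, 4.7 kcal/mol. Set against that stands an electronic interaction energy of -13.3 kcal/mol between the two distorted partners at the transition state at B3LYP-D3(BJ)/def2-SVP in the gas phase.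

Each partner also brings its own frontier orbitals. Partner A has the HOMO of partner A at -6.3 eV at B3LYP-D3(BJ)/def2-SVP and the LUMO of partner A at -0.7 eV at B3LYP-D3(BJ)/def2-SVP. Partner B has the HOMO of partner B at -6.1 eV at B3LYP-D3(BJ)/def2-SVP and the LUMO of partner B at -1.1 eV at B3LYP-D3(BJ)/def2-SVP. The two possible pairings come with a gap of 5.2 eV from the HOMO of partner A to the LUMO of partner B at B3LYP-D3(BJ)/def2-SVP and a gap of 5.4 eV from the HOMO of partner B to the LUMO of partner A at B3LYP-D3(BJ)/def2-SVP.

That leaves the barrier itself, which you asked about at the start. Several methods were applied to the same structures: on the geometries optimised at B3LYP-D3(BJ)/def2-SVP, the saddle point's and those of the minima on both sides, the barrier in electronic energy above the separated molecules in the gas phase comes to 2.3 kcal/mol at B3LYP-D3(BJ)/def2-SVP, 11.1 kcal/mol at B3LYP/6-31G(d), 2.4 kcal/mol at B3LYP-D3(BJ)/6-31G(d), 6.8 kcal/mol at ωB97X-D/def2-SVP and 8.4 kcal/mol at ωB97M-V/def2-TZVP. The blind forecast of 14.0 kcal/mol for the barrier in electronic energy above the separated molecules at ωB97M-V/def2-TZVP//B3LYP-D3(BJ)/def2-SVP in the gas phase was 5.6 kcal/mol too high.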